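What can be read off the drawings before any energy is asked for? The dipole `C/[N+:8]([CH2-:4])=[CH:2]\C#N` carries a cyano group on C2, a methyl group on N8 and a bare methylene end at C4 with the formal negative charge. The alkene `N#CC[CH:9]=[CH2:5]` has an unsubstituted end, C5, and a cyanomethyl group on C9, so its cyano group stands one methylene away from the double bond. C2-C9 forms and C4-C5 forms, and the product `CN1CC[C@H](CC#N)[C@H]1C#N` is a five-membered ring. The saddle point has the exo shape.

How high should the climb be? The forecaster reasoned that the cyano group on C2 spreads out the ylide's charge and makes the dipole less eager to react. It mistakenly took the alkene's own cyano group to conjugate weakly with the double bond, though the methylene between them rules out conjugation, and reasoned that the group would offer scant activation. The forecaster concluded that a nucleophilic dipole should still add with a moderate barrier. For the reaction energy it expected a strongly negative value, since two pi bonds would give way to two carbon-carbon single bonds in a ring thought to be nearly unstrained, and it expected the lost conjugation of the ylide to take something back.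

Before a number can be quoted, its convention has to be known: what follows is electronic energy at ωB97M-V/def2-TZVP on geometries from B3LYP-D3(BJ)/def2-SVP in the gas phase wherever nothing else is named, with each barrier counted from the separated molecules. In that convention the saddle point comes with a barrier of -0.8 kcal/mol in electronic energy above the separated molecules at ωB97M-V/def2-TZVP//B3LYP-D3(BJ)/def2-SVP in the gas phase. On the climb, the blind forecast of 12.0 kcal/mol for the barrier in electronic energy above the separated molecules at ωB97M-V/def2-TZVP//B3LYP-D3(BJ)/def2-SVP in the gas phase was 12.8 kcal/mol too high. The ring closure itself has a -65.9 kcal/mol reaction energy in electronic energy between the separate, relaxed molecules of the two sides at ωB97M-V/def2-TZVP//B3LYP-D3(BJ)/def2-SVP in the gas phase. The blind forecast of -46.0 kcal/mol for the reaction energy in electronic energy between the separate, relaxed molecules of the two sides at ωB97M-V/def2-TZVP//B3LYP-D3(BJ)/def2-SVP in the gas phase was 19.9 kcal/mol too high.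

Which kind of energy is meant? With the vibrations at rest included, the calculation finds a barrier of 0.9 kcal/mol in electronic energy with zero-point energy above the separated molecules at ωB97M-V/def2-TZVP//B3LYP-D3(BJ)/def2-SVP in the gas phase. The enthalpy of activation is the difference in heat content between the saddle point and its starting point, thermal energy of motion included. Here it amounts to a barrier of 0.3 kcal/mol in enthalpy above the separated molecules at ωB97M-V/def2-TZVP//B3LYP-D3(BJ)/def2-SVP in the gas phase. The step to free energy is the next to ask about: going from electronic energy to free energy (harmonic, 1 atm) at B3LYP-D3(BJ)/def2-SVP in the gas phase raises the barrier, counted from the separated molecules, by 14.5 kcal/mol. The resulting figure is a barrier of 13.6 kcal/mol in free energy (harmonic, 1 atm) above the separated molecules at ωB97M-V/def2-TZVP//B3LYP-D3(BJ)/def2-SVP in the gas phase. How are the low modes handled? The other treatment yields a barrier of 14.3 kcal/mol in free energy (low modes after Grimme, 1 atm) above the separated molecules at ωB97M-V/def2-TZVP//B3LYP-D3(BJ)/def2-SVP in the gas phase. And the standard state? Changing it leaves a barrier of 12.4 kcal/mol in free energy (low modes after Grimme, 1 M) above the separated molecules at ωB97M-V/def2-TZVP//B3LYP-D3(BJ)/def2-SVP in the gas phase.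

From where is all this counted? The two partners form a complex on the way in, and from there the same saddle point stands at a barrier of 7.2 kcal/mol in electronic energy above the complex of the two partners at ωB97M-V/def2-TZVP//B3LYP-D3(BJ)/def2-SVP in the gas phase. In free energy that starting point gives a barrier of 9.6 kcal/mol in free energy (low modes after Grimme, 1 M) above the complex of the two partners at ωB97M-V/def2-TZVP//B3LYP-D3(BJ)/def2-SVP in the gas phase. As for the distance between the two zeros, counted from the complex of the two partners the barrier in electronic energy at B3LYP-D3(BJ)/def2-SVP in the gas phase is 9.3 kcal/mol higher than counted from the separated molecules. One caution: in a basis of this size each partner borrows the other's basis functions once the two are close, which lowers the complex and the transition state by a few kcal/mol against the separated molecules (basis-set superposition).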